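Start with the groups on and next to the reacting atoms, as drawn in `C[C@:2]1([CH:8]=O)[CH:4]=[CH:9][CH:7]=[C:1]1c1ccc([N+](=O)[O-])cc1>>C[C:2]1=[C:1](c2ccc([N+](=O)[O-])cc2)[CH:7]=[CH:9][C@@H:4]1[CH:8]=O`: C2 carries a methyl group and a formyl group whose carbon is C8, and its ring neighbour C1 carries a para-nitrophenyl group. As drawn, from left to right, this step is a [1,5]-sigmatropic shift of an acyl group around a cyclopentadiene ring.

Walking round the five-membered ring from C2 gives C4, C9, C7, C1 and back to C2. In the reactant C2 is the one saturated ring carbon. It has four carbon neighbours, namely the methyl carbon, C8, C4 and C1, and it is a stereocentre as drawn. The other four ring atoms make up the diene: C4-C9 and C7-C1 are its two double bonds, joined by the single bond C9-C7. C4, C9 and C7 each bear one hydrogen, and C1 bears the aryl ring, whose nitro group stands para to the attachment point. C8 is an aldehyde carbon with its own hydrogen and its oxygen. The two ring neighbours of C2 differ as drawn: C1 has the aryl group, C4 a hydrogen.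

Now the change. C8-C2 breaks and C8-C4 forms in the same step. In the ring, C2-C1 rises to a double bond and C9-C7 rises to a double bond, while C4-C9 drops to a single bond and C7-C1 drops to a single bond. New in the product `C[C:2]1=[C:1](c2ccc([N+](=O)[O-])cc2)[CH:7]=[CH:9][C@@H:4]1[CH:8]=O`: C4 is the saturated ring carbon and the stereocentre, bearing hydrogen and the formyl group, and C2 bears the methyl group with a double bond to C1.

In this class one molecule passes through the saddle point; level, geometries and harmonic frequencies: B3LYP-D3(BJ)/def2-SVP, gas phase; both barriers count from the reactant at its lowest located minimum. The energy that vibrations keep at absolute zero, the zero-point energy, differs between starting point and saddle point: that difference is added. This reaction's barrier: 15.3 kcal/mol in electronic energy, 14.2 kcal/mol with zero-point energy; the correction is -1.1 kcal/mol. 145 reactions counted for the class: a median correction of -1.0 kcal/mol, four in five between -1.5 kcal/mol and -0.8 kcal/mol. For a further reaction of the class: its electronic barrier less 1.0 kcal/mol, margin 0.5 kcal/mol: enough in at least four of five counted reactions. 15.3 kcal/mol less 1.0 kcal/mol leaves 14.3 kcal/mol; computed: 14.2 kcal/mol; the gap, 0.1 kcal/mol, lies inside the margin.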